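Let us begin at the reactant end of the path, before any bond has started to change, and put the whole reaction in front of you: `COC(=O)[C:2]1=[C:3](C(C)(C)C)[O:4][C:7](=[O:10])[C:6]1=[O:1]>>COC(=O)[C:2]([C:3](C(C)(C)C)=[O:4])=[C:6]=[O:1].[C-:7]#[O+:10]`. The step drawn here, read from left to right, is a loss of carbon monoxide from a furan-2,3-dione to an alpha-oxoketene.

What do you have at that reactant end? The reactant is `COC(=O)[C:2]1=[C:3](C(C)(C)C)[O:4][C:7](=[O:10])[C:6]1=[O:1]`, a single molecule built on a five-membered ring. Walk round the ring and you meet C2, C3, O4, C7 and C6, and C6 closes back onto C2. C2 and C3 share the ring's carbon-carbon double bond. O4 is the one ring oxygen. C7 and C6 are neighbouring carbonyl carbons: C7 carries O10, and C6 carries O1. So C7 stands between O4 and C6, bonded to both of them.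

What sits on these atoms beyond the ring? C2 carries a methyl ester group, joined through the ester's carbonyl carbon. C3 carries a tert-butyl group, joined through its quaternary carbon. C6 and C7 carry nothing but their oxygens. The ester group therefore stands next to the carbonyl at C6, and the tert-butyl group stands next to O4.

Now, what has to happen on the way to the products? Look at C7. Two bonds break, O4-C7 and C7-C6, and both of them end at this one carbon. As drawn, no new bond forms between atoms that were apart. With those two bonds gone, the ring is open and C7 leaves with O10 as carbon monoxide, `[C-:7]#[O+:10]`. C7-O10 rises to a triple bond.

And what stays behind? The other product is `COC(=O)[C:2](=[C:6]=[O:1])[C:3](=[O:4])C(C)(C)C`, an open chain. O4-C3 rises to a double bond, so O4 ends as the oxygen of a ketone at C3. C2-C3 drops to a single bond. C6-C2 rises to a double bond, so C2, C6 and O1 make up the ketene unit. The ester group stays on C2, and the tert-butyl group stays on C3, which is now the ketone carbon. One molecule has become two.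

So how far have the two breaking bonds come at the saddle point of this path, and what does the climb cost?

Counted from the minimum at the reactant end of the path, the energies are electronic, at B3LYP-D3(BJ)/def2-SVP in the gas phase; how far a bond has come is measured by the share made of its change in Wiberg bond order from end to end of the path. The step has a barrier of 31.4 kcal/mol and a reaction energy of +15.8 kcal/mol. The saddle point in numbers: O4-C7 2.08 Å (bond order 0.22) and C7-C6 2.13 Å (bond order 0.32). There the two breaking bonds have come 70% of their way on the mean; in its class, 158 steps computed alike, the median is 69% and eight of ten lie between 65% and 74%: this step lies inside that span. Of these steps the half with a reaction energy of +18.8 kcal/mol or under has its saddle points at a median of 67%, the other half at 72%: in this class the bonds have come less far at the saddle points of the less uphill steps; this step is of the less uphill half. Three classes, computed alike and ordered by their median reaction energies, each with that median and, behind it, the median of how far the bonds have come at its saddle points: 145 steps of the kind a 1,3-dipolar cycloaddition of an azide to an alkyne: -66.6 kcal/mol, 22%; 174 steps of the kind a 6 pi electrocyclic ring closure: -22.7 kcal/mol, 40%; this step's own class, 158 steps: +18.8 kcal/mol, 69%. Over the steps of this step's class the bond in O4-C7's place is the further along at the saddle point in 78 of every 100, the one in C7-C6's place in 0; in 22 the two are level or no call can be made; for this step no call can be made. Within 5 points of the median of this step's class: there lie eight of ten or more of its steps, and so much a next step of the class has to allow for; less far the less uphill that next step is.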